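In `C/[C:9]([CH3:2])=[C:5](\c1ccc(F)cc1)[CH:8]=[O:6]>>C[C:9](=[CH2:2])/[C:5](c1ccc(F)cc1)=[CH:8]\[OH:6]`, the bond to be made is H2-O6 and the bond to be broken is H2-C2. The step drawn here, read from left to right, is a [1,5] sigmatropic shift of hydrogen from a methyl group, cis to the carbonyl group, to the oxygen of an enone or enal, giving a dienol.

What is the starting molecule? The reactant `C[C:9]([CH3:2])=[C:5]([CH:8]=[O:6])c1ccc(F)cc1` is an enal. The aldehyde carbon C8, double-bonded to O6, stands on C5, and C5 is double-bonded to C9. C5 also carries a phenyl ring with fluorine para to C5. C9 carries two methyl groups: the one with C2, which bears H2, is cis to the aldehyde group, and the other is cis to the fluorophenyl ring.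

Which atoms link the carbon that gives up H2 to the oxygen that takes it? The chain runs from C2 through C9, C5 and C8 to O6.

What does the chain look like in the product? The dienol `[CH2:2]=[C:9](C)/[C:5](=[CH:8]\[OH:6])c1ccc(F)cc1` has C2 as a methylene end on C9. C2-C9 rises to a double bond and C9-C5 drops to a single bond. C5-C8 rises to a double bond and C8-O6 drops to a single bond. O6 is a hydroxyl oxygen on C8, drawn cis to C9 across C5-C8.

No structure was relaxed in a solvent model: each such model acts on the gas-phase geometries as they are; barriers are told in electronic energy, at B3LYP-D3(BJ)/def2-SVP; a barrier is counted from the reactant at its lowest located minimum. This step has a barrier of 25.6 kcal/mol in the gas phase and one of 26.4 kcal/mol in a conductor-like polarizable continuum model of acetonitrile; that makes a shift of +0.8 kcal/mol. Looking at all 169 counted steps of this class, the shift of the barrier has +1.1 kcal/mol as its median and +0.7 kcal/mol to +1.5 kcal/mol as the span of eight in ten; this step, itself counted, lies within that span. As for a further step of this class, the barrier in the gas phase plus 1.1 kcal/mol serves as the estimate of the one in the conductor-like model of acetonitrile, plus or minus 0.4 kcal/mol, the farthest that the span runs from its median; the margin is on the shift alone, not on how true the continuum model is. Taking this step as the case, 25.6 kcal/mol plus 1.1 kcal/mol is 26.7 kcal/mol, and the calculation in the conductor-like model of acetonitrile has 26.4 kcal/mol, a distance of 0.3 kcal/mol, inside the margin; with nothing added the gap would be 0.8 kcal/mol.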